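Student: Can you walk me through `[CH2:9]=[O+:7][O-:3].CO/[CH:4]=[CH:8]/C=O>>CO[C@H:4]1[CH2:9][O:7][O:3][C@@H:8]1C=O`, from the two partners to the ring?

Tutor: Gladly. Start with the bonds that have to be made. C9-C4 forms between the methylene carbon of `[CH2:9]=[O+:7][O-:3]` and the alkene carbon that carries the methoxy group in `CO/[CH:4]=[CH:8]/C=O`. O3-C8 forms between the terminal oxygen of `[CH2:9]=[O+:7][O-:3]` and the alkene carbon that carries the formyl group. No bond breaks in the drawing. C9-O7 drops to a single bond, and C4-C8 drops to a single bond as well.

Now read the two partners atom by atom. In the first, C9, O7 and O3 stand in a row, with a formal positive charge on O7 and a formal negative charge on O3. In the second, C4 and C8 share the double bond, with the methoxy group on C4 and the formyl group on C8. The drawn product `CO[C@H]1COO[C@@H]1C=O` is a five-membered ring holding two neutral oxygen atoms side by side, and its methoxy and formyl groups sit on neighbouring ring carbons.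

The step drawn here, read from left to right, is a 1,3-dipolar cycloaddition of a carbonyl oxide to an alkene.

The transition state in the calculation is endo, with the formyl group as reference group, and s-cis at the carbonyl group on C8.

Now the ground rules for the numbers. Barriers are counted from the complex of the two partners; unless something else is named they are given in electronic energy, in the gas phase, at B3LYP-D3(BJ)/def2-SVP. The bond orders are of Wiberg's kind, in the IAO basis.

With those in hand we can walk the path. The path has a single stage. Where does the transition state lie?

The transition state comes at 42% of the stretch of the path in which the bonds change. Look at C9-C4 and O3-C8 at that spot. At 42% of the stretch of the path in which the bonds change the electronic energy at B3LYP-D3(BJ)/def2-SVP in the gas phase is 5.4 kcal/mol above the complex of the two partners, with C9-C4 at 2.20 Å (bond order 0.32), O3-C8 at 2.32 Å (0.20).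

How far have the bond changes come there?

Judged by how far the bond changes have come at the transition state, 27% on average (under 40% early, over 60% late), the transition state is early; the per cent of the stretch says where it lies on the way, which is another measure.

And how high is the climb?

In the calculation the climb comes out as a barrier in electronic energy above the complex of the two partners at B3LYP-D3(BJ)/def2-SVP in the gas phase that comes to 5.4 kcal/mol. Beside it stands a barrier in electronic energy above the complex of the two partners at ωB97M-V/def2-TZVP//B3LYP-D3(BJ)/def2-SVP in the gas phase that comes to 6.7 kcal/mol.

Now move on along the path and look again at C9-C4 and O3-C8. At 97% of the stretch of the path in which the bonds change the electronic energy at B3LYP-D3(BJ)/def2-SVP in the gas phase is 33.1 kcal/mol below the complex of the two partners, with C9-C4 at 1.57 Å (bond order 0.94), O3-C8 at 1.58 Å (0.85).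

The point at 97% of that stretch is not the path's end: its energy stands 11.1 kcal/mol above the minimum at the product end of the path. The calculation gives a -44.2 kcal/mol reaction energy in electronic energy between the minima at the two ends of the path at B3LYP-D3(BJ)/def2-SVP in the gas phase. For steps of this kind the more reliable ωB97M-V/def2-TZVP puts the reaction energy about 6 kcal/mol lower than B3LYP-D3(BJ)/def2-SVP does, which would make it about -50 kcal/mol for this step.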